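`Fc1cccc(/[CH:9]=[S+:2]/[O-:7])c1.FC(F)(F)[C:1]#[CH:4]`

Five atoms make up the ring in which the bonds change: C9, S2, O7, C4 and C1. They come from two molecules, and the step as drawn is `Fc1cccc(/[CH:9]=[S+:2]/[O-:7])c1.FC(F)(F)[C:1]#[CH:4]>>Fc1cccc([C@@H:9]2[S:2][O:7][CH:4]=[C:1]2C(F)(F)F)c1`. The step drawn here, read from left to right, is a 1,3-dipolar cycloaddition of a sulfine (a thiocarbonyl oxide) to an alkyne. One reactant, `[O-:7]/[S+:2]=[CH:9]/c1cccc(F)c1`, has C9 doubly bonded to S2, with a formal positive charge on S2 and a formal negative charge on O7, which is singly bonded to S2. C9 also bears one hydrogen atom and an aromatic ring with a fluorine substituent. The other reactant, `[CH:4]#[C:1]C(F)(F)F`, has a triple bond between C1 and C4; C1 bears the trifluoromethyl group and C4 a hydrogen atom.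

The product is a ring of C9, S2, O7, C4 and C1, and its formal charges are gone. Two bonds form, C9-C1 and O7-C4. The drawing thus fixes which end of the triple bond goes where: O7 joins the hydrogen-bearing C4, and C9 joins C1, the carbon with the trifluoromethyl group. C9-S2 drops to a single bond, C1-C4 is drawn as a double bond in the product, and O7-S2 is drawn single on both sides.

What the drawing leaves open is how the path between these structures runs. Two conventions apply from here on. Charges are IAO charges and bond orders are Wiberg bond orders in the IAO basis. What follows is electronic energy at B3LYP-D3(BJ)/def2-SVP in the gas phase wherever nothing else is named, with each barrier counted from the complex of the two partners.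

The pairs of atoms to watch are C9 with C1 and O7 with C4. At 26% of the stretch of the path in which the bonds change the electronic energy at B3LYP-D3(BJ)/def2-SVP in the gas phase is 12.2 kcal/mol above the complex of the two partners, with C9-C1 at 2.46 Å (bond order 0.16), O7-C4 at 2.17 Å (0.21).

Where does the transition state lie? The transition state comes at 38% of the stretch of the path in which the bonds change. Judged by how far the bond changes have come, the transition state is early. How high is the climb to it? The calculation finds a barrier of 13.6 kcal/mol in electronic energy above the complex of the two partners at B3LYP-D3(BJ)/def2-SVP in the gas phase. Beside it stands a barrier of 20.2 kcal/mol in electronic energy above the complex of the two partners at ωB97M-V/def2-TZVP//B3LYP-D3(BJ)/def2-SVP in the gas phase.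

Do C9-C1 and O7-C4 change together or one after the other? At the transition state, O7-C4 and C9-C1 are about equally far along. Bond by bond, C9-C1 is half changed at 54% of the stretch of the path in which the bonds change, and O7-C4 is half changed at 51% of that stretch. In how many stages does the path run? The path runs in one stage.

Then the same pairs of atoms, C9 with C1 and O7 with C4, come up again. At 73% of the stretch of the path in which the bonds change the electronic energy at B3LYP-D3(BJ)/def2-SVP in the gas phase is 13.9 kcal/mol below the complex of the two partners, with C9-C1 at 1.97 Å (bond order 0.75), O7-C4 at 1.56 Å (0.91). At 73% of that stretch the path is not yet at its end: the energy there lies 47.3 kcal/mol above the minimum at the product end of the path. For the step, the calculation gives a -61.2 kcal/mol reaction energy in electronic energy between the minima at the two ends of the path at B3LYP-D3(BJ)/def2-SVP in the gas phase. Oxidised sulfur needs a larger basis than def2-SVP. With the geometries unchanged, a better level, ωB97M-V/def2-TZVP, gives this step a reaction energy of -54.0 kcal/mol.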